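`O=[C:1]=[C:8](C1OCCO1)C1OCCO1.FC(F)(F)[C:3]#[CH:9]`

Two bonds have to be made in this reaction, C8-C3 and C1-C9, and you can read both off the labels: `O=[C:1]=[C:8](C1OCCO1)C1OCCO1.FC(F)(F)[C:3]#[CH:9]>>O=[C:1]1[C:8](C2OCCO2)(C2OCCO2)[C:3](C(F)(F)F)=[CH:9]1`. What has to give way? As drawn, no bond breaks outright. C8-C1 drops to a single bond, and C9-C3 goes from triple to double. As drawn, from left to right, this step is a [2+2] cycloaddition of a ketene with an alkyne to a cyclobutenone.

Look at the partners. The ketene `O=[C:1]=[C:8](C1OCCO1)C1OCCO1` carries two five-membered rings, each with two oxygens, on one carbon. That carbon is C8, and its neighbour C1 holds the oxygen. In the alkyne `[CH:9]#[C:3]C(F)(F)F`, C3 bears the trifluoromethyl group and C9 bears the hydrogen. The product `O=C1C=C(C(F)(F)F)C1(C1OCCO1)C1OCCO1` holds a four-membered ring.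

So ask three things about this one saddle point. How high is it? From where do you count? And what becomes of the number when the level changes?

Let us fix the convention: energies are given in electronic energy at ωB97M-V/def2-TZVP//B3LYP-D3(BJ)/def2-SVP in the gas phase and a barrier is counted from the separated molecules, unless something else is named. The calculation gives a barrier that comes to 38.2 kcal/mol above the separated molecules, in electronic energy at ωB97M-V/def2-TZVP//B3LYP-D3(BJ)/def2-SVP in the gas phase.

Is that the one number you can quote? The two partners also form a complex, and that minimum is a starting point of its own. Count from there, and you get a barrier that comes to 42.5 kcal/mol above the complex of the two partners, in electronic energy at ωB97M-V/def2-TZVP//B3LYP-D3(BJ)/def2-SVP in the gas phase.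

How do the two zeros compare on the level that produced the geometries? Let us go there now. On that level, counted from the complex of the two partners the barrier in electronic energy at B3LYP-D3(BJ)/def2-SVP in the gas phase is 7.7 kcal/mol higher than counted from the separated molecules. Keep basis-set superposition in mind: with a double-zeta basis, partners that sit close use each other's basis functions, so the complex and the saddle point both come out a few kcal/mol too low relative to the separated molecules.

Now keep every structure and change only the energy method. Setting the methods side by side, with the saddle point and the minima on both sides kept as optimised at B3LYP-D3(BJ)/def2-SVP, the barrier in electronic energy above the separated molecules in the gas phase comes to 28.0 kcal/mol at B3LYP-D3(BJ)/def2-SVP, 35.5 kcal/mol at B3LYP-D3(BJ)/def2-TZVP, 33.4 kcal/mol at M06-2X/6-31G(d), 26.0 kcal/mol at PBE0-D3(BJ)/def2-SVP and 38.2 kcal/mol at ωB97M-V/def2-TZVP.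

How does each of these stand against the geometry's own level? Take them in turn. For the first, from B3LYP-D3(BJ)/def2-SVP to B3LYP-D3(BJ)/def2-TZVP//B3LYP-D3(BJ)/def2-SVP the barrier, counted from the separated molecules, rises by 7.5 kcal/mol; both barriers are in electronic energy in the gas phase. Next in line, from B3LYP-D3(BJ)/def2-SVP to M06-2X/6-31G(d)//B3LYP-D3(BJ)/def2-SVP the barrier, counted from the separated molecules, rises by 5.4 kcal/mol; both barriers are in electronic energy in the gas phase. And for the third, from B3LYP-D3(BJ)/def2-SVP to PBE0-D3(BJ)/def2-SVP//B3LYP-D3(BJ)/def2-SVP the barrier, counted from the separated molecules, falls by 2.0 kcal/mol; both barriers are in electronic energy in the gas phase.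

Where does the step lead, once you are over the saddle point and the four-membered ring is closed? Here are the two ends of the path.

The step has a reaction energy that comes to -40.7 kcal/mol between the minima at the two ends of the path, in electronic energy at ωB97M-V/def2-TZVP//B3LYP-D3(BJ)/def2-SVP in the gas phase. It also has a reaction energy that comes to -42.3 kcal/mol between the minima at the two ends of the path, in electronic energy at B3LYP-D3(BJ)/def2-SVP in the gas phase.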